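Begin with the tetraene `C[C:10](=[CH2:2])/[CH:11]=[CH:5]\[CH:6]=[CH:8]/[C:7](C1OCCO1)=[CH2:4]`. Its two chain ends, C2 and C4, are methylene carbons. Right next to them, C10 carries a methyl group and C7 carries a five-membered ring with two oxygens, joined through the carbon that stands between those oxygens. What becomes of this chain? Write the step out: `C[C:10](=[CH2:2])/[CH:11]=[CH:5]\[CH:6]=[CH:8]/[C:7](C1OCCO1)=[CH2:4]>>C/[C:10]1=[CH:11]/[CH:5]=[CH:6]\[CH:8]=[C:7](\C2OCCO2)[CH2:4][CH2:2]1`.

Now read it bond by bond, as you would at the board. C2-C4 forms, and a new bond joins the two chain ends. C2-C10, C11-C5, C6-C8 and C7-C4 each drop to a single bond. C10-C11, C5-C6 and C8-C7 each rise to a double bond. And what do you hold at the end? The product as drawn has an eight-membered ring.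

As drawn, from left to right, this step is an 8 pi electrocyclic ring closure of an octatetraene. The barrier is counted from the lowest conformer of the tetraene; the reactant end of the computed path is a coiled form of the chain that lies above that conformer, so a height counted from that end is smaller and is not the barrier of the reaction.

So what is open? How high is the barrier of this step? And when you quote that height, does the number stay put once you change the method or the surroundings?

Fix your convention before you quote anything. Unless something else is named, an energy here is an electronic energy at ωB97M-V/def2-TZVP on geometries from B3LYP-D3(BJ)/def2-SVP in the gas phase and a barrier is counted from the reactant at its lowest located minimum. For this step the calculation gives a barrier that comes to 10.6 kcal/mol above the reactant at its lowest located minimum, in electronic energy at ωB97M-V/def2-TZVP//B3LYP-D3(BJ)/def2-SVP in the gas phase.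

Now keep the geometries and change the level. What becomes of the height? The barrier in electronic energy above the reactant at its lowest located minimum in the gas phase, always with the saddle point and the minima on both sides as optimised at B3LYP-D3(BJ)/def2-SVP, comes to 7.4 kcal/mol at B3LYP-D3(BJ)/def2-SVP, 7.1 kcal/mol at B3LYP-D3(BJ)/6-31G(d), 9.1 kcal/mol at M06-2X/6-31G(d), 10.4 kcal/mol at M06-2X/def2-TZVP and 10.6 kcal/mol at ωB97M-V/def2-TZVP.

Take the geometry's own level as your reference and compare. Start with the change of basis set alone: from B3LYP-D3(BJ)/def2-SVP to B3LYP-D3(BJ)/6-31G(d)//B3LYP-D3(BJ)/def2-SVP the barrier, counted from the reactant at its lowest located minimum, moves by 0.3 kcal/mol: the two values count as about the same; both barriers are in electronic energy in the gas phase. Next in line, from B3LYP-D3(BJ)/def2-SVP to M06-2X/6-31G(d)//B3LYP-D3(BJ)/def2-SVP the barrier, counted from the reactant at its lowest located minimum, rises by 1.7 kcal/mol; both barriers are in electronic energy in the gas phase. Then, from B3LYP-D3(BJ)/def2-SVP to M06-2X/def2-TZVP//B3LYP-D3(BJ)/def2-SVP the barrier, counted from the reactant at its lowest located minimum, rises by 3.0 kcal/mol; both barriers are in electronic energy in the gas phase.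

And the surroundings? Go back to the geometry's own level and put a continuum around the molecule. The barrier, counted from the reactant at its lowest located minimum, moves by 0.3 kcal/mol on the way from the gas phase into a conductor-like polarizable continuum model of acetonitrile, at B3LYP-D3(BJ)/def2-SVP, in electronic energy: the two values count as about the same. Beside it, the barrier, counted from the reactant at its lowest located minimum, moves by 0.0 kcal/mol on the way from the gas phase into the SMD (solvation model based on density) continuum model of acetonitrile, at B3LYP-D3(BJ)/def2-SVP, in electronic energy: the two values count as about the same. Turn to the other solvent, and the barrier, counted from the reactant at its lowest located minimum, moves by 0.2 kcal/mol on the way from the gas phase into a conductor-like polarizable continuum model of toluene, at B3LYP-D3(BJ)/def2-SVP, in electronic energy: the two values count as about the same. Beside that, the barrier, counted from the reactant at its lowest located minimum, moves by 0.1 kcal/mol on the way from the gas phase into the SMD (solvation model based on density) continuum model of toluene, at B3LYP-D3(BJ)/def2-SVP, in electronic energy: the two values count as about the same.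

Where does the step lead, then? The step shows a -26.2 kcal/mol reaction energy between the minima at the two ends of the path, in electronic energy at ωB97M-V/def2-TZVP//B3LYP-D3(BJ)/def2-SVP in the gas phase. It also shows a -24.5 kcal/mol reaction energy between the minima at the two ends of the path, in electronic energy at B3LYP-D3(BJ)/def2-SVP in the gas phase.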